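In `Br[C:8]#[N+:4][O-:3].CC(C)N(C)[C:1]#[N:2]>>CC(C)N(C)[c:1]1[o:3][n:4][c:8](Br)[n:2]1`, the bonds to be made are C8-N2 and O3-C1, and no bond is drawn as breaking outright. The step drawn here, read from left to right, is a 1,3-dipolar cycloaddition of a nitrile oxide to a nitrile. One reactant, `[O-:3][N+:4]#[C:8]Br`, is a nitrile oxide, a chain of C8, N4 and O3 with bromine on C8, a triple bond between C8 and N4, a formal positive charge on N4 and a formal negative charge on O3. The other reactant, `CC(C)N(C)[C:1]#[N:2]`, is a nitrile whose carbon, C1, is triple-bonded to N2 and carries an amino nitrogen with one methyl and one isopropyl group. The two molecules are joined at both ends: C8 of the nitrile oxide bonds to N2, and O3 bonds to C1. N2-C1 and C8-N4, each triple in its reactant, each drops to a double bond in a Kekulé drawing of the product. That product, `CC(C)N(C)[c:1]1[n:2][c:8](Br)[n:4][o:3]1`, holds a new five-membered ring of C1, O3, N4, C8 and N2, uncharged as drawn, with bromine on C8 and the amino group on C1. The geometries come from B3LYP-D3(BJ)/def2-SVP; the barriers, electronic energies in the gas phase, count from the separated molecules. This step's barrier is 13.9 kcal/mol at M06-2X/def2-TZVP and 10.9 kcal/mol at ωB97M-V/def2-TZVP: it moves by -3.0 kcal/mol. Over 66 steps of the class, computed alike, that change has a median of -2.9 kcal/mol; its middle eight tenths run from -3.3 kcal/mol to -2.3 kcal/mol: this step lies inside that span. The barrier at ωB97M-V/def2-TZVP of a next step computed alike is estimated by its barrier at M06-2X/def2-TZVP with the class's median added, give or take 0.6 kcal/mol: the sum lay that near in eight of ten or more of the steps counted. Left as it stands, this step's 13.9 kcal/mol at M06-2X/def2-TZVP lies 3.0 kcal/mol from its barrier at ωB97M-V/def2-TZVP; adding the median gives 11.0 kcal/mol and leaves 0.1 kcal/mol: within the allowance. This step belongs to the 66 steps counted.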